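`CCOC(=O)C1(C)CC[C:6](=[O+:9][O-:7])CC1`

A six-membered carbocycle carries a methyl group and an ethyl ester group on one ring carbon. Opposite that carbon stands C6, flanked by two methylene groups, and neither the methyl group nor the ester group sits on or next to it. C6 is doubly bonded to O9, which bears a formal positive charge, and O9 is singly bonded to the terminal O7, which bears a formal negative charge. The reaction as drawn is `CCOC(=O)C1(C)CC[C:6](=[O+:9][O-:7])CC1>>CCOC(=O)[C@]1(C)CC[C@@:6]2(CC1)[O:9][O:7]2`. As drawn, from left to right, this step is a closure of a carbonyl oxide to a dioxirane. Reading across the arrow, the new bond C6-O7 forms and C6-O9 drops to a single bond. The carbocycle stays, and a three-membered ring of one carbon and two oxygens appears, spiro-fused to it.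

The saddle point and the minima on both sides were optimised at B3LYP-D3(BJ)/def2-SVP. Four further levels are single points on those structures. How high is the barrier at the geometry's own level? What does going to each of the four do to that number? What reaction energy does each level give? The level is B3LYP-D3(BJ)/def2-SVP in the gas phase, the energies are given in electronic energy and a barrier is counted from the reactant at its lowest located minimum, unless something else is named.

The shifts come first, and the sequence runs through the functionals by name and then through the basis sets. With B3LYP-D3(BJ)/def2-SVP as the reference, B3LYP/6-31G(d)//B3LYP-D3(BJ)/def2-SVP moves the barrier, counted from the reactant at its lowest located minimum, by no more than 1.0 kcal/mol, in electronic energy in the gas phase: the two values count as about the same (this shift includes the effect of dropping the dispersion correction). Second in the sequence, with B3LYP-D3(BJ)/def2-SVP as the reference, M06-2X/def2-TZVP//B3LYP-D3(BJ)/def2-SVP moves the barrier, counted from the reactant at its lowest located minimum, by no more than 0.9 kcal/mol, in electronic energy in the gas phase: the two values count as about the same. The last two levels carry one functional name and two basis sets. For the third level of the sequence, with B3LYP-D3(BJ)/def2-SVP as the reference, ωB97X-D/6-311+G(d,p)//B3LYP-D3(BJ)/def2-SVP moves the barrier, counted from the reactant at its lowest located minimum, by no more than 0.7 kcal/mol, in electronic energy in the gas phase: the two values count as about the same. For the fourth, with B3LYP-D3(BJ)/def2-SVP as the reference, ωB97X-D/def2-TZVP//B3LYP-D3(BJ)/def2-SVP moves the barrier, counted from the reactant at its lowest located minimum, by no more than 1.0 kcal/mol, in electronic energy in the gas phase: the two values count as about the same.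

Now the barriers themselves, in the same sequence. The step has a barrier of 26.3 kcal/mol above the reactant at its lowest located minimum, in electronic energy at B3LYP-D3(BJ)/def2-SVP in the gas phase. The first single point gives a barrier of 25.3 kcal/mol above the reactant at its lowest located minimum, in electronic energy at B3LYP/6-31G(d)//B3LYP-D3(BJ)/def2-SVP in the gas phase. The second gives a barrier of 25.4 kcal/mol above the reactant at its lowest located minimum, in electronic energy at M06-2X/def2-TZVP//B3LYP-D3(BJ)/def2-SVP in the gas phase. The third gives a barrier of 25.6 kcal/mol above the reactant at its lowest located minimum, in electronic energy at ωB97X-D/6-311+G(d,p)//B3LYP-D3(BJ)/def2-SVP in the gas phase. The fourth gives a barrier of 25.3 kcal/mol above the reactant at its lowest located minimum, in electronic energy at ωB97X-D/def2-TZVP//B3LYP-D3(BJ)/def2-SVP in the gas phase.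

The two ends of the path remain, again level by level. The step has a -21.0 kcal/mol reaction energy between the reactant and the product, each at its lowest located minimum, in electronic energy at B3LYP-D3(BJ)/def2-SVP in the gas phase. The first single point gives a -21.6 kcal/mol reaction energy between the reactant and the product, each at its lowest located minimum, in electronic energy at B3LYP/6-31G(d)//B3LYP-D3(BJ)/def2-SVP in the gas phase. The second gives a -27.0 kcal/mol reaction energy between the reactant and the product, each at its lowest located minimum, in electronic energy at M06-2X/def2-TZVP//B3LYP-D3(BJ)/def2-SVP in the gas phase. The third gives a -22.4 kcal/mol reaction energy between the reactant and the product, each at its lowest located minimum, in electronic energy at ωB97X-D/6-311+G(d,p)//B3LYP-D3(BJ)/def2-SVP in the gas phase. The fourth gives a -23.6 kcal/mol reaction energy between the reactant and the product, each at its lowest located minimum, in electronic energy at ωB97X-D/def2-TZVP//B3LYP-D3(BJ)/def2-SVP in the gas phase.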